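`CO[c:4]1o[cH:8][cH:1][cH:2]1.N#C/[CH:9]=[CH:6]/Cl`

Which bonds have to be made here, and which have to give way? Two bonds form between the partners: C4-C9 is a new bond, and C8-C6 is a new bond as well. Nothing is broken outright. Inside the furan `CO[c:4]1o[cH:8][cH:1][cH:2]1`, C4-C2 drops to a single bond and C1-C8 drops to a single bond, while C2-C1 rises to a double bond. In the alkene `N#C/[CH:9]=[CH:6]/Cl`, C9-C6 drops to a single bond. C4 carries the methoxy group, C9 the cyano group and C6 the chlorine atom, and the result is the oxygen-bridged bicycle `CO[C@@:4]12O[C@@H:8]([CH:1]=[CH:2]1)[C@H:6](Cl)[C@H:9]2C#N`.

What does the saddle point look like? The reacting atoms C4, C2, C1, C8, C6 and C9 form a ring of six atoms there, and the approach is endo. Where do the structures come from? The saddle point and the minima on both sides were optimised at B3LYP-D3(BJ)/def2-SVP in the gas phase. At every other level named below, the energies are single points on those same geometries.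

A sceptic now has to ask what a barrier quoted for this step is worth. How high is it, and how does the answer depend on the level that evaluates the energy? Before any energy can be read, its convention has to be fixed: what follows is electronic energy at B3LYP-D3(BJ)/def2-SVP in the gas phase wherever nothing else is named, with each barrier counted from the separated molecules.

What happens when the basis set alone is exchanged and the rest of the level is kept? The calculation answers that in electronic energy in the gas phase, the change from B3LYP-D3(BJ)/def2-SVP to B3LYP-D3(BJ)/6-31G(d)//B3LYP-D3(BJ)/def2-SVP lowers the barrier, counted from the separated molecules, by 1.6 kcal/mol.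

And what happens when both parts of the level's name are exchanged? Here, in electronic energy in the gas phase, the change from B3LYP-D3(BJ)/def2-SVP to PBE0-D3(BJ)/def2-TZVP//B3LYP-D3(BJ)/def2-SVP moves the barrier, counted from the separated molecules, by 0.2 kcal/mol, which counts as about the same.

With the shifts known, which barriers stand behind them? Listed in the same order of levels, keeping the structures of the saddle point and of the minima on both sides as B3LYP-D3(BJ)/def2-SVP gave them, the barrier in electronic energy above the separated molecules in the gas phase is 12.3 kcal/mol at B3LYP-D3(BJ)/def2-SVP, 10.7 kcal/mol at B3LYP-D3(BJ)/6-31G(d) and 12.1 kcal/mol at PBE0-D3(BJ)/def2-TZVP.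

One question remains, namely what the step gives back once both new bonds are closed. At the geometry's own level the computed result is a reaction energy of -12.3 kcal/mol in electronic energy between the separate, relaxed molecules of the two sides at B3LYP-D3(BJ)/def2-SVP in the gas phase. With the other basis set, on the same geometries, comes a reaction energy of -15.4 kcal/mol in electronic energy between the separate, relaxed molecules of the two sides at B3LYP-D3(BJ)/6-31G(d)//B3LYP-D3(BJ)/def2-SVP in the gas phase. For the remaining level, again on the same geometries, the calculation has a reaction energy of -17.4 kcal/mol in electronic energy between the separate, relaxed molecules of the two sides at PBE0-D3(BJ)/def2-TZVP//B3LYP-D3(BJ)/def2-SVP in the gas phase.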